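Same two starting molecules, two ways to join them. Look at the azide `Fc1cccc([N:3]=[N+:8]=[N-:7])c1` and the alkene `C[C:9](CC#N)=[CH2:4]`. In the azide, N3 carries the fluorophenyl ring, N8 stands in the middle of the chain and N7 is the terminal nitrogen. In the alkene, C4 is the methylene end, and C9 carries a methyl group and a cyanomethyl group. Each end of the azide chain has to bond to one end of the double bond, and a ring closes. How many ways can that happen? Two, and they differ in which nitrogen meets which carbon.

Take the substituted carbon at substituted nitrogen path: `Fc1cccc([N:3]=[N+:8]=[N-:7])c1.C[C:9](CC#N)=[CH2:4]>>C[C@:9]1(CC#N)[N:3](c2cccc(F)c2)[N:8]=[N:7][CH2:4]1`. Here the new bonds are N3-C9 and N7-C4. The other one is the substituted carbon at terminal nitrogen path: `Fc1cccc([N:3]=[N+:8]=[N-:7])c1.C[C:9](CC#N)=[CH2:4]>>C[C@@:9]1(CC#N)[N:7]=[N:8][N:3](c2cccc(F)c2)[CH2:4]1`. Here the new bonds are N3-C4 and N7-C9. Each product holds a ring of five atoms, made of N3, N8, N7, C4 and C9. In both drawings N3-N8 drops to a single bond, and C4-C9 drops to a single bond. What differs is the partner of the aryl nitrogen N3: C9 in one product, C4 in the other.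

Two questions are open. How high is each barrier, counted from the same pair of molecules? And in what do the two transition states differ?

Start with the transition states, where the reacting atoms form a ring of five atoms on each path. For what comes next, the bond orders are of Wiberg's kind, in the IAO basis and the charges are IAO charges, at B3LYP-D3(BJ)/def2-SVP. How far have the new bonds come? Take the paths in turn: the two forming bonds have made 36% of their change in bond order on average at the transition state of the substituted carbon at substituted nitrogen path. And for its rival, the two forming bonds have made 36% of their change in bond order on average at the transition state of the substituted carbon at terminal nitrogen path. Where does that place these structures on the way from the molecules to the ring? The transition state is early in both paths.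

Now the heights. Here the level is ωB97M-V/def2-TZVP//B3LYP-D3(BJ)/def2-SVP in the gas phase, energies are told in electronic energy and a barrier is measured from the separated molecules, save where something else is named. How do the two paths stand from that common zero? The barrier in electronic energy above the separated molecules at ωB97M-V/def2-TZVP//B3LYP-D3(BJ)/def2-SVP in the gas phase on the substituted carbon at terminal nitrogen path, 19.4 kcal/mol, and that on the substituted carbon at substituted nitrogen path, 18.9 kcal/mol, are about the same. Put as a gap, the barrier in electronic energy above the separated molecules at ωB97M-V/def2-TZVP//B3LYP-D3(BJ)/def2-SVP in the gas phase of the substituted carbon at substituted nitrogen path and that of the substituted carbon at terminal nitrogen path lie 0.5 kcal/mol apart, which counts as about the same. And the verdict? The substituted carbon at substituted nitrogen path and the substituted carbon at terminal nitrogen path lie too close to name a winner.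

What sets the two transition states apart, then? Begin with the balance between the two new bonds: the synchronicity at the transition state of the substituted carbon at substituted nitrogen path, 0.85, is smaller than that at the transition state of the substituted carbon at terminal nitrogen path, 0.98. Next, the charges. At the aryl nitrogen, the charge on N3 at the transition state of the substituted carbon at substituted nitrogen path, -0.21 e, is more negative than that at the transition state of the substituted carbon at terminal nitrogen path, -0.17 e. At the other end of the chain, the charge on N7 at the transition state of the substituted carbon at substituted nitrogen path, -0.13 e, is more positive than that at the transition state of the substituted carbon at terminal nitrogen path, -0.17 e. What about the carbons? The two ends of the alkene carry 0.07 e on C9 at the transition state of the substituted carbon at substituted nitrogen path and -0.29 e on C4. On the rival path the same two atoms carry 0.02 e on C9 at the transition state of the substituted carbon at terminal nitrogen path and -0.25 e on C4.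

And the other end of each path, the ring products `C[C@@]1(CC#N)CN=NN1c1cccc(F)c1` and `C[C@]1(CC#N)CN(c2cccc(F)c2)N=N1`? The reaction energy in electronic energy between the separate, relaxed molecules of the two sides at ωB97M-V/def2-TZVP//B3LYP-D3(BJ)/def2-SVP in the gas phase on the substituted carbon at substituted nitrogen path, -28.2 kcal/mol, is higher than that on the substituted carbon at terminal nitrogen path, -32.3 kcal/mol. One comparison remains for you to set beside the first pair of barriers: the barrier in electronic energy above the separated molecules at B3LYP-D3(BJ)/def2-SVP in the gas phase on the substituted carbon at terminal nitrogen path, 13.1 kcal/mol, and that on the substituted carbon at substituted nitrogen path, 12.3 kcal/mol, are about the same.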